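`C[C:4](=[O:7])[C@@H:5](C1CCCC1)[SiH3:1]`

Notes to self, starting with what sits at the reacting atoms. C5 carries a silyl group, a cyclopentyl ring and one hydrogen, and it is bonded to C4. C4 is a carbonyl carbon with a methyl group on it, and O7 is its oxygen. The step as drawn: `C[C:4](=[O:7])[C@@H:5](C1CCCC1)[SiH3:1]>>C/[C:4]([O:7][SiH3:1])=[CH:5]/C1CCCC1`. The step drawn here, read from left to right, is a 1,3-shift of a silyl group from carbon to oxygen.

Left side: an alpha-silyl ketone, a methyl ketone with C5 on the other flank of the carbonyl. C5 is a stereocentre in this molecule. Right side: a silyl enol ether. Si1-O7 is the new bond on the product side, and Si1-C5 is gone. C5-C4 rises to a double bond, and C4-O7 drops to a single bond. O7 starts as a carbonyl oxygen bonded only to C4, and in the product it bridges C4 and Si1 through two single bonds. In the product, C4 holds the methyl group and O7 beside its double bond, while C5 holds the cyclopentyl ring and its hydrogen and is a stereocentre no longer. The double bond is drawn with O7 and the cyclopentyl ring on the same side, and the methyl group opposite the ring.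

The two levels differ in how the energy is computed, not in the structures: the geometries are those of B3LYP-D3(BJ)/def2-SVP; the comparison is of electronic energies in the gas phase; each reaction energy is taken between the reactant and the product, each at its lowest located minimum. From B3LYP-D3(BJ)/def2-SVP to B3LYP-D3(BJ)/def2-TZVP this step's reaction energy goes from -5.8 kcal/mol to -9.2 kcal/mol: a shift of -3.4 kcal/mol. Within the class, over 203 counted steps, the median shift is -2.5 kcal/mol and eight of ten fall between -3.3 kcal/mol and -1.8 kcal/mol; this step, one of those counted, lies under that span. Given a further step of the class, take 2.5 kcal/mol off its reaction energy at B3LYP-D3(BJ)/def2-SVP to estimate the one at B3LYP-D3(BJ)/def2-TZVP, with a margin of 0.8 kcal/mol, that span's farthest reach from its median; it is the shift's spread that the margin measures: how near either level comes to the true value is another matter. For this step the rule yields -5.8 kcal/mol less 2.5 kcal/mol, that is -8.3 kcal/mol, where B3LYP-D3(BJ)/def2-TZVP gives -9.2 kcal/mol; the difference, 0.9 kcal/mol, is outside the margin.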